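The groups at the reacting atoms can be read straight off the drawing: `CC[CH:4]=[C:3]=O.FC(F)(F)c1cccc([CH:8]=[O:2])c1>>CC[C@H:4]1[C:3](=O)[O:2][C@@H:8]1c1cccc(C(F)(F)F)c1`.

What does the first molecule carry at its reacting atoms? In `CC[CH:4]=[C:3]=O` the chain ends in C3, which has a double bond to C4, a double bond to its own oxygen, and no further substituent. C4 bears an ethyl group and one hydrogen.

What does the second molecule carry? In `FC(F)(F)c1cccc([CH:8]=[O:2])c1` C8 has a double bond to O2 and bears one hydrogen and a benzene ring. O2 carries nothing else. The trifluoromethyl group stands on that benzene ring, in the meta position relative to the ring carbon that holds C8, so it sits on neither reacting atom and is not next to one.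

The step drawn here, read from left to right, is a [2+2] cycloaddition of a ketene with a carbonyl compound to a beta-lactone.

Which bonds change? Two new bonds form. C4-C8 is a new bond that joins the carbon bearing the ethyl group to the carbon bearing the benzene ring. C3-O2 is a new bond that joins the carbon with the two double bonds to the oxygen of the second molecule. In the same step C4-C3 drops to a single bond, and C8-O2 drops to a single bond. No atom leaves: everything in the two molecules on the left is still present on the right.

What does the product look like? It is `CC[C@H:4]1[C:3](=O)[O:2][C@@H:8]1c1cccc(C(F)(F)F)c1`, and its central feature is a four-membered ring of three carbons and one oxygen. Going round that ring, C3 is bonded to C4 and to O2, O2 is bonded to C8, and C8 is bonded back to C4. C3 keeps its double bond to the oxygen outside the ring.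

Where do the groups end up? The ethyl group stays on C4 and the benzene ring stays on C8, so the two stand on neighbouring ring atoms. Each of these two ring atoms keeps its hydrogen, and each is drawn with a defined configuration. The ethyl group and the trifluoromethyl group pass through the step with their own bonds as drawn on the left.

At B3LYP-D3(BJ)/def2-SVP in the gas phase: electronic energies, counted from the complex of the two partners; a bond's progress is the share made of its change in Wiberg bond order between the path's two ends. 21.9 kcal/mol up to the saddle point, -24.7 kcal/mol from end to end of the path. The saddle point has C4-C8 at 2.55 Å (bond order 0.25) and C3-O2 at 1.63 Å (bond order 0.59). On the mean the two forming bonds have come 41% of their way at the saddle point; the 342 steps of its class computed alike show a median of 34%, eight of ten between 29% and 41%: this step lies at the upper edge of that span. Up to a reaction energy of -30.7 kcal/mol, their median, these steps make up the more downhill half, with saddle points at a median of 32%; the other half at 36%: in this class the two halves do not part clearly; this step is of the less downhill half. Over 87 classes computed alike the classes' saddle points lie at a median of 27% in the most downhill third of the classes, by their median reaction energies (-107.9 kcal/mol to -31.5 kcal/mol), of 39% in the middle third and of 51% in the third at the uphill end (-9.5 kcal/mol to +39.7 kcal/mol); this step's class, at -30.7 kcal/mol, stands in the middle third; for related steps textbooks know this direction, the more downhill the earlier the saddle point, as the Hammond postulate.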